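Which bonds have to be made and which broken to get from the left side to the right side of `C[C@@H:8]1[O:9][C:6](=O)[CH2:4][CH:5]=[C:2]1c1cc(F)cc(F)c1>>C/[CH:8]=[C:2](/c1cc(F)cc(F)c1)[CH:5]=[CH2:4].O=[C:6]=[O:9]`?

C4-C6 and C8-O9 are the two bonds that break, and every new bond on the product side is a double bond between atoms already joined in the reactant.

As drawn, from left to right, this step is a retro-hetero-Diels-Alder loss of carbon dioxide from a 3,6-dihydro-2-pyranone to a diene.

Take the left side. The reactant `C[C@@H:8]1[O:9][C:6](=O)[CH2:4][CH:5]=[C:2]1c1cc(F)cc(F)c1` is a cyclic ester with six ring atoms. In ring order, C8 is bonded to O9, O9 to the carbonyl carbon C6, C6 to the methylene carbon C4, C4 to C5, C5 by a double bond to C2, and C2 back to C8. C8 is a stereocentre and carries a methyl group and one hydrogen. C2 carries a phenyl ring with two fluorine atoms, each meta to the link to C2. C5 carries one hydrogen.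

The right side holds two molecules. Carbon dioxide, `O=[C:6]=[O:9]`, is made up of C6, O9 and the carbonyl oxygen of the reactant. O9-C6 rises to a double bond. The other molecule is the diene `[CH2:4]=[CH:5]/[C:2](=[CH:8]\C)c1cc(F)cc(F)c1`, built from the four ring carbons C4, C5, C2 and C8. C4-C5 rises to a double bond, which leaves C4 as a methylene end. C2-C8 rises to a double bond as well. C5-C2 drops to a single bond, and it links the two double bonds of the diene. The stereocentre at C8 is gone, and the new double bond is drawn with the methyl group on C8 trans to the fluorinated ring on C2.

A reaction energy is the difference between the separate, relaxed molecules of the two sides; one set of geometries, optimised at B3LYP-D3(BJ)/def2-SVP, serves both levels; all energies are electronic energies in the gas phase.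

This step's reaction energy reads 0.4 kcal/mol at B3LYP/def2-SVP and 5.1 kcal/mol at B3LYP-D3(BJ)/def2-SVP: the reaction energy shifts by +4.7 kcal/mol.

In this class, with 492 steps counted, the median shift is +4.3 kcal/mol, with eight of ten between +3.6 kcal/mol and +5.9 kcal/mol; this step, one of those counted, lies inside that span.

Given a further step of the class, the class's rule gives its reaction energy at B3LYP-D3(BJ)/def2-SVP as the one at B3LYP/def2-SVP plus 4.3 kcal/mol, allowing 1.6 kcal/mol (how far the span above reaches from its median); it is the shift's spread that the margin measures: how near either level comes to the true value is another matter.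

On this step: 0.4 kcal/mol plus 4.3 kcal/mol gives 4.7 kcal/mol, against 5.1 kcal/mol at B3LYP-D3(BJ)/def2-SVP; 0.4 kcal/mol apart, inside the margin.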